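Notes to self, starting from the drawing: `C/[C:5](N)=[CH:6]\[C:7](O)=[CH:3]/O>>C[C@@:5]1(N)[C@H:3](O)[C:7](O)=[CH:6]1`. In this step a carbon-carbon bond forms, a carbon-carbon single bond becomes a double bond and two carbon-carbon double bonds become single bonds; the steps of its class, steps that start from one molecule, taken from a public data set and computed anew, all share this pattern of bonds between the same elements. Membership goes by the changing bonds and by which of them share an atom, not by what else the molecule bears; the largest member has 10 non-hydrogen atoms.

C5, at one end of the open chain, carries a methyl group and an amino group. Its neighbour C6 has one hydrogen and no other group. C7 carries a hydroxyl group, and C3, at the far end, carries a hydroxyl group and one hydrogen. The reactant is a diene with its four chain carbons linked C5, C6, C7, C3: the double bonds are C5-C6 and C7-C3, and the single bond C7-C6 lies between them. The two chain ends are joined in this step, and the new bond C5-C3 forms. C5-C6 drops to a single bond, C7-C3 drops to a single bond, and C7-C6 rises to a double bond. At the saddle point the reacting atoms form a ring of four atoms. The product is a cyclobutene, a four-membered carbon ring. C5 now bears the methyl and amino groups on a saturated ring carbon, C3 bears its hydroxyl group and hydrogen on another, and both are stereocentres as drawn. C7, with its hydroxyl group, and C6, with its hydrogen, are the alkene carbons of the ring.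

Both barriers count from the minimum at the reactant end of the path, at B3LYP-D3(BJ)/def2-SVP in the gas phase, with geometries and harmonic frequencies of that level; in this class one molecule passes through the saddle point. No vibration is ever at rest; what all of them keep at absolute zero is the zero-point energy, and its change enters the barrier. For this step the calculation gives 40.2 kcal/mol in electronic energy and 39.5 kcal/mol with zero-point energy: its correction is -0.7 kcal/mol. The class is counted over 344 steps: their median correction is -1.3 kcal/mol, and four in five of them fall between -1.8 kcal/mol and -0.8 kcal/mol; the step told here lies over that range. The rule to carry over: electronic barrier less 1.3 kcal/mol gives the barrier with zero-point energy, within 0.5 kcal/mol for at least four in five counted steps. Applied here the rule yields 38.9 kcal/mol, the calculation 39.5 kcal/mol; that leaves 0.6 kcal/mol, which is outside the margin.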